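Start with the groups on the labelled atoms in `O=[c:1]1[o:3][c:4](-c2ccc(-c3cccc(F)c3)o2)[n:8][s:2]1>>O=[C:1]=[O:3].Fc1cccc(-c2ccc([C:4]#[N+:8][S-:2])o2)c1`: C1 carries a carbonyl oxygen outside the ring, and C4 carries a furan ring. The step drawn here, read from left to right, is a loss of carbon dioxide from a 1,3,4-oxathiazol-2-one to a nitrile sulfide. What does the reactant `O=[c:1]1[o:3][c:4](-c2ccc(-c3cccc(F)c3)o2)[n:8][s:2]1` look like? Its five-membered ring runs through C1, O3, C4, N8 and S2, and S2 is bonded back to C1. The two ring carbons are therefore C1, which stands between O3 and S2, and C4, which stands between O3 and N8 and is drawn with a double bond to N8. None of the five ring atoms bears a hydrogen. What hangs on C4? The furan ring is joined to C4 through a carbon next to the furan oxygen. The carbon on the other side of that oxygen carries a phenyl ring, with fluorine at a meta position to the link. No bond of the furan ring or of the phenyl ring stands among the changes. Which bonds do change, then? Two bonds break, C4-O3 and S2-C1. These two breaks divide the ring into two fragments: one holds C1, O3 and the carbonyl oxygen, and the other holds C4, N8 and S2 with the furan ring still in place. In the first fragment, C1-O3 rises to a double bond, and C1 now bears two doubly bonded oxygens in `O=C=O`. In the second, `Fc1cccc(-c2ccc([C:4]#[N+:8][S-:2])o2)c1`, C4-N8 rises to a triple bond; N8 carries a formal positive charge, and S2, now bonded to N8 alone, carries a formal negative charge. The geometries come from B3LYP-D3(BJ)/def2-SVP; the barriers, electronic energies in the gas phase, count from the reactant at its lowest located minimum. This step's barrier reads 35.4 kcal/mol at B3LYP/def2-SVP and 35.2 kcal/mol at B3LYP-D3(BJ)/def2-SVP, a move by -0.2 kcal/mol. For that change the class's median is -0.2 kcal/mol over 170 steps computed alike; eight of ten lie between -0.4 kcal/mol and -0.1 kcal/mol; this step lies inside that span. A small median move, -0.2 kcal/mol: what counts on a next step of this class computed alike is the allowance, 0.2 kcal/mol around the barrier at B3LYP/def2-SVP with the median added: it held in eight of ten or more of these steps. For this step the sum is 35.2 kcal/mol and the barrier at B3LYP-D3(BJ)/def2-SVP 35.2 kcal/mol: 0.0 kcal/mol apart, within the allowance; taken as it is, the barrier at B3LYP/def2-SVP misses that at B3LYP-D3(BJ)/def2-SVP by 0.2 kcal/mol; this step is one of the 170 steps counted. This step's barrier is better taken from ωB97M-V/def2-TZVP, which on the same geometries gives 43.4 kcal/mol.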